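In `C=[C:9](O[C:6](N)=[O:4])[CH:8]=O` the atom C9 is the inner carbon of a terminal alkene and carries two further groups: the formyl carbon C8 and an oxygen atom that links it to C6. C6 is the carbonyl carbon of a carbamate; it bears an amino group, the bridging oxygen and the doubly bonded O4. The product `C=[C:9]1O[C:6]1(N)[O:4][CH:8]=O` keeps the methylene end on C9 and the bridging oxygen between C9 and C6. Much else around these atoms is rearranged. C6-C9 forms, so C9, the bridging oxygen and C6 become a three-membered ring with the methylene group outside it. C9-C8 breaks and C8-O4 forms, so the formyl group leaves carbon and arrives on the former carbonyl oxygen as a formate ester. C6-O4 drops to a single bond. C6 ends up with four single bonds, to the amino nitrogen, to two oxygen atoms and to C9. At the saddle point the reacting atoms C9, C6, O4 and C8 form a ring of four atoms.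

The drawn structures leave the energies open. How high is the barrier of a step that moves a formyl group across these four atoms and closes a small ring in the same step? How high does the product lie relative to the reactant? And how does each answer depend on the level named with it? For what comes next, energies are given in electronic energy at B3LYP-D3(BJ)/def2-SVP in the gas phase, unless something else is named, and a barrier is counted from the minimum at the reactant end of the path. The saddle point and the minima on both sides were optimised at B3LYP-D3(BJ)/def2-SVP; every other level is a single point on those structures. At the geometry's own level the calculation finds an 84.6 kcal/mol barrier in electronic energy above the minimum at the reactant end of the path at B3LYP-D3(BJ)/def2-SVP in the gas phase. The product end of the path comes with a reaction energy of 41.6 kcal/mol in electronic energy between the minima at the two ends of the path at B3LYP-D3(BJ)/def2-SVP in the gas phase.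

The next level differs in name only by the missing dispersion term. Here the step has an 84.5 kcal/mol barrier in electronic energy above the minimum at the reactant end of the path at B3LYP/def2-SVP//B3LYP-D3(BJ)/def2-SVP in the gas phase, and going from B3LYP-D3(BJ)/def2-SVP to B3LYP/def2-SVP//B3LYP-D3(BJ)/def2-SVP, in electronic energy in the gas phase, moves the barrier, counted from the minimum at the reactant end of the path, by 0.1 kcal/mol, which counts as about the same. Between the two ends of the path stands a reaction energy of 41.2 kcal/mol in electronic energy between the minima at the two ends of the path at B3LYP/def2-SVP//B3LYP-D3(BJ)/def2-SVP in the gas phase.

The two remaining levels share the other basis set. The first of them yields an 82.9 kcal/mol barrier in electronic energy above the minimum at the reactant end of the path at M06-2X/def2-TZVP//B3LYP-D3(BJ)/def2-SVP in the gas phase, and going from B3LYP-D3(BJ)/def2-SVP to M06-2X/def2-TZVP//B3LYP-D3(BJ)/def2-SVP, in electronic energy in the gas phase, lowers the barrier, counted from the minimum at the reactant end of the path, by 1.7 kcal/mol. It comes with a reaction energy of 36.3 kcal/mol in electronic energy between the minima at the two ends of the path at M06-2X/def2-TZVP//B3LYP-D3(BJ)/def2-SVP in the gas phase. The second assigns the step an 82.8 kcal/mol barrier in electronic energy above the minimum at the reactant end of the path at ωB97M-V/def2-TZVP//B3LYP-D3(BJ)/def2-SVP in the gas phase and a reaction energy of 37.4 kcal/mol in electronic energy between the minima at the two ends of the path at ωB97M-V/def2-TZVP//B3LYP-D3(BJ)/def2-SVP in the gas phase. As for the shift, going from B3LYP-D3(BJ)/def2-SVP to ωB97M-V/def2-TZVP//B3LYP-D3(BJ)/def2-SVP, in electronic energy in the gas phase, lowers the barrier, counted from the minimum at the reactant end of the path, by 1.8 kcal/mol.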